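The forecaster could see the drawn structures, the list of bonds that change, and the method that was to be applied; no energy, no length and no bond order of the calculation was available to it. The reactant `[H]/N=C(C#C)/C=[CH:1]\[C:8](=O)[NH2:3]` is a primary amide whose carbonyl carbon C8 is attached to the vinylic carbon C1. The nitrogen N3 of the amide carries the hydrogen H3. The products are `O=[C:8]=[NH:3]` and `[H]/N=C(\C#C)C=[CH2:1]`. Read off these drawings, C8-C1 breaks, N3-H3 breaks and C1-H3 forms, and the atoms C1, C8, N3 and H3 close a ring of four atoms at the transition state. The whole step is `[H]/N=C(C#C)/C=[CH:1]\[C:8](=O)[NH2:3]>>O=[C:8]=[NH:3].[H]/N=C(\C#C)C=[CH2:1]`.

From this ring the forecaster reasoned toward the barrier. It reasoned that a cyclic arrangement of this size would be costly, because the in-plane orbitals could not align well and the hydrogen would be squeezed between two centres. The forecaster thought that some of the cost would be returned by the conjugated imine and alkyne at the far end of the alkene, which were expected to steady carbanion-like character developing at C1. It also expected the carbonyl group and the nitrogen to settle into the cumulated system of the small product. The forecaster judged that the amide was already well stabilised and that the products would offer nothing beyond that. The barrier was therefore expected to stand well above the products.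

On geometry, the forecaster argued that the carbon-carbon bond would have to be largely severed before the hydrogen could settle on C1. It expected C8-C1 to be stretched well beyond a normal single bond at the saddle point, and it expected N3-H3 to be clearly elongated as well. The forecaster concluded that the transition state should look like the products and would thus be late.

The geometry comes first among the computed results. The bond from the carbonyl carbon to the vinylic carbon starts as C8-C1 at 1.51 Å at the reactant end of the path, and the optimised saddle point has C8-C1 at 1.74 Å at the transition state. The forecast of 2.05 Å for C8-C1 came out 0.31 Å too long. The bond of the migrating hydrogen to nitrogen starts as N3-H3 at 1.01 Å at the reactant end of the path, and the same structure shows N3-H3 at 1.48 Å at the transition state. For this second distance, the forecast of 1.40 Å for N3-H3 came out 0.08 Å too short, which counts as a hit. The new contact of the hydrogen with carbon appears as C1-H3 at 1.26 Å, to be set beside C1-H3 at 1.09 Å at the product end of the path.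

The height of the saddle point is the next question, and it needs a convention: the level is ωB97M-V/def2-TZVP//B3LYP-D3(BJ)/def2-SVP in the gas phase and the energies are given in electronic energy, unless something else is named; a barrier is counted from the minimum at the reactant end of the path. The calculation gives a barrier in electronic energy above the minimum at the reactant end of the path at ωB97M-V/def2-TZVP//B3LYP-D3(BJ)/def2-SVP in the gas phase that comes to 78.8 kcal/mol. On the energy scale, the blind forecast of 66.0 kcal/mol for the barrier in electronic energy above the minimum at the reactant end of the path at ωB97M-V/def2-TZVP//B3LYP-D3(BJ)/def2-SVP in the gas phase came out 12.8 kcal/mol too low.

What remains is where the saddle point stands between the two ends of the path, and bond orders serve as the gauge. Throughout, by bond order is meant the Wiberg bond order in the IAO basis, by charge the IAO charge, at B3LYP-D3(BJ)/def2-SVP. For the hydrogen leaving nitrogen, N3-H3 has covered 69% of the way to its product bond order at the transition state; for its new bond to carbon, C1-H3 has covered 53% of the way to its product bond order. For the carbon-carbon bond, C8-C1 has covered 38% of the way to its product bond order. By this gauge C8-C1 lags behind C1-H3, so the guess that it would be largely severed before the hydrogen could settle on C1 does not hold. Over the ring, the three forming and breaking bonds have made 53% of their change in bond order on average. As to the place of the saddle point, the blind forecast that the transition state would be late does not hold: the transition state is central.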